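The groups next to the reacting atoms are the first thing I read in `Fc1c(F)c(F)c([C:6]#[N+:4][S-:1])c(F)c1F.FC(F)(F)[C:5]#[CH:7]>>Fc1c(F)c(F)c(-[c:6]2[n:4][s:1][cH:7][c:5]2C(F)(F)F)c(F)c1F`. C6 carries a benzene ring with five fluorines on it, and C6 is joined to N4, which is joined to S1. In the other partner C5 bears the trifluoromethyl group and C7 bears a hydrogen. Two bonds form, C6-C5 and S1-C7. The product has a new ring of five atoms. As drawn, from left to right, this step is a 1,3-dipolar cycloaddition of a nitrile sulfide to an alkyne.

How high is the barrier of this step? Is that one number, or does the answer depend on which energy is quoted and where the count begins? A synthetic chemist who sees a barrier in a paper needs to ask both questions. Barriers are counted from the separated molecules; unless something else is named they are given in electronic energy, in the gas phase, at ωB97M-V/def2-TZVP//B3LYP-D3(BJ)/def2-SVP. On that footing the calculation has a barrier in electronic energy above the separated molecules at ωB97M-V/def2-TZVP//B3LYP-D3(BJ)/def2-SVP in the gas phase that comes to 5.0 kcal/mol.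

That figure is the bare electronic energy, so the next question is what happens as the other terms come in. Zero-point energy is the first of them, and the saddle point now carries a barrier in electronic energy with zero-point energy above the separated molecules at ωB97M-V/def2-TZVP//B3LYP-D3(BJ)/def2-SVP in the gas phase that comes to 5.6 kcal/mol. With enthalpy we reach a barrier in enthalpy above the separated molecules at ωB97M-V/def2-TZVP//B3LYP-D3(BJ)/def2-SVP in the gas phase that comes to 5.4 kcal/mol.

The free energy of activation is the free-energy gap between the transition state and the starting point, and it is the quantity that enters a rate. For this step the calculation finds a barrier in free energy (harmonic, 1 atm) above the separated molecules at ωB97M-V/def2-TZVP//B3LYP-D3(BJ)/def2-SVP in the gas phase that comes to 17.3 kcal/mol. How much hangs on the handling of the low modes? The Grimme treatment yields a barrier in free energy (low modes after Grimme, 1 atm) above the separated molecules at ωB97M-V/def2-TZVP//B3LYP-D3(BJ)/def2-SVP in the gas phase that comes to 18.6 kcal/mol. The standard state is the last switch on this step. The harmonic route then has a barrier in free energy (harmonic, 1 M) above the separated molecules at ωB97M-V/def2-TZVP//B3LYP-D3(BJ)/def2-SVP in the gas phase that comes to 15.4 kcal/mol. The Grimme route has a barrier in free energy (low modes after Grimme, 1 M) above the separated molecules at ωB97M-V/def2-TZVP//B3LYP-D3(BJ)/def2-SVP in the gas phase that comes to 16.7 kcal/mol.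

Where does the count start? Counted from the complex of the two partners the barrier in electronic energy at B3LYP-D3(BJ)/def2-SVP in the gas phase is 9.6 kcal/mol higher than counted from the separated molecules. The depth of the complex is no sharp number here: in a double-zeta basis close partners borrow each other's basis functions, and that lowers both the complex and the transition state by a few kcal/mol against the separated molecules. For the same saddle point we have a barrier in electronic energy above the complex of the two partners at ωB97M-V/def2-TZVP//B3LYP-D3(BJ)/def2-SVP in the gas phase that comes to 12.8 kcal/mol. Beside it stands a barrier in free energy (low modes after Grimme, 1 atm) above the complex of the two partners at ωB97M-V/def2-TZVP//B3LYP-D3(BJ)/def2-SVP in the gas phase that comes to 13.8 kcal/mol.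

What remains is where the step leads, from the two partners to the ring. The path has a reaction energy in electronic energy between the minima at the two ends of the path at B3LYP-D3(BJ)/def2-SVP in the gas phase that comes to -76.6 kcal/mol. It also has a reaction energy in electronic energy between the minima at the two ends of the path at ωB97M-V/def2-TZVP//B3LYP-D3(BJ)/def2-SVP in the gas phase that comes to -87.5 kcal/mol.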